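Student: For the reaction `Fc1ccc([C:6]#[N+:7][CH2-:2])cc1.C[C:4]#[C:5]CC#N>>C[C:4]1=[C:5](CC#N)[C:6](c2ccc(F)cc2)=[N:7][CH2:2]1`, how high is the barrier, and what does the transition state look like?

Tutor: Let us take that slowly, and begin with somebody who had only the structures to go on. On seeing them, the forecaster thought that the electron density of the ylide would sit at its carbanion end, C2. Before we follow that thought, read what is drawn. C2 carries the formal negative charge and N7 the formal positive charge. C6 bears the fluorophenyl ring. On the other molecule, C4 carries a methyl group and C5 a cyanomethyl group, whose cyano function stands one carbon away from the triple bond. Both alkyne carbons are substituted, so this is an internal alkyne.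

As drawn, from left to right, this step is a 1,3-dipolar cycloaddition of a nitrile ylide to an alkyne.

To name the players, partner A is `[CH2-:2][N+:7]#[C:6]c1ccc(F)cc1`, which bears C2, C6 and N7, and partner B is `C[C:4]#[C:5]CC#N`, which bears C4 and C5. Two bonds form, C6-C5 and C2-C4. The product, `CC1=C(CC#N)C(c2ccc(F)cc2)=NC1`, holds a five-membered ring.

Now back to the forecaster. It reasoned that the cyano function could act only inductively across that one carbon. The forecaster judged that this pull would leave the alkyne slightly electron-poor and only mildly activated. It reasoned that C2 would engage the alkyne carbon remote from the cyanomethyl group, which is C4. The fluorophenyl group on C6 should temper the ylide somewhat. The substituents on both alkyne carbons should also make the approach more costly. The forecaster concluded that the barrier would stand above that of a strongly activated alkyne.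

Next came the shape of the transition state. The forecaster expected a strongly exothermic reaction, with two strong sigma bonds made from a reactive dipole. It inferred that the transition state would come early. C2-C4 should be the shorter of the forming bonds, led by the nucleophilic terminus. C6-C5, at the aryl-bearing end, should be the longer.

Now to the calculation, one question at a time, and your first question comes first. Energies are given in electronic energy at ωB97M-V/def2-TZVP//B3LYP-D3(BJ)/def2-SVP in the gas phase and a barrier is counted from the complex of the two partners, unless something else is named. The climb from the complex comes out as a barrier of 14.9 kcal/mol in electronic energy above the complex of the two partners at ωB97M-V/def2-TZVP//B3LYP-D3(BJ)/def2-SVP in the gas phase. The blind forecast of 12.0 kcal/mol for the barrier in electronic energy above the complex of the two partners at ωB97M-V/def2-TZVP//B3LYP-D3(BJ)/def2-SVP in the gas phase turned out 2.9 kcal/mol too low. The same path carries a -89.4 kcal/mol reaction energy in electronic energy between the minima at the two ends of the path at ωB97M-V/def2-TZVP//B3LYP-D3(BJ)/def2-SVP in the gas phase.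

Your second question needs the geometry of the two new bonds, taken one at a time. The optimised structure has C6-C5 measuring 2.46 Å at the transition state. The forecast of 2.55 Å for C6-C5 turned out 0.09 Å too long, which counts as a hit. Turning to the other new bond, the calculation has C2-C4 measuring 2.45 Å. The forecast of 2.25 Å for C2-C4 turned out 0.20 Å too short. For comparison, the finished ring has C6-C5 measuring 1.49 Å at the product end of the path and C2-C4 measuring 1.50 Å.

Lengths tell only part of it, and the electrons come next. Charges are IAO charges and bond orders are Wiberg bond orders in the IAO basis, at B3LYP-D3(BJ)/def2-SVP. Between the two molecules, partner A has given up 0.11 e of charge at the transition state, and partner B has taken up 0.11 e of charge at the transition state. The new bonds show a C6-C5 bond order of 0.20 at the transition state and a C2-C4 bond order of 0.21. Beside them stand a C5-C4 bond order of 2.57 and a C2-N7 bond order of 1.48. Along the path the bonds change in one stage.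

How far have the forming bonds come by that point? C6-C5 stands at 19% of its change in bond order at the transition state, and C2-C4 stands at 21% of its change in bond order. C2-C4 and C6-C5 are about equally far along at the transition state. The two forming bonds have made 20% of their change in bond order on average at the transition state. The blind forecast that the transition state would be early holds: the saddle point is early.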